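Which bonds change in `COC(=O)C[N+:5](=[CH2:4])[O-:2].COC[C:7]#[CH:8]>>COC[C:7]1=[CH:8][O:2][N:5](CC(=O)OC)[CH2:4]1`, how high is its barrier, and what margin belongs on a further reaction of its class?

The bonds change in a ring of five atoms at the saddle point: C4, N5, O2, C8 and C7, in that sequence around the ring. As drawn, from left to right, this step is a 1,3-dipolar cycloaddition of a nitrone to an alkyne.

The nitrone is `[CH2:4]=[N+:5]([O-:2])CC(=O)OC`. Its reacting unit consists of C4, N5 and O2. C4 is a methylene carbon, double-bonded to N5. N5 bears the formal positive charge, and O2, singly bonded to N5, bears the formal negative charge. N5 also bears a methylene group that links it to a methyl ester group. The alkyne is `[CH:8]#[C:7]COC`. Its triple bond lies between C7 and C8. C8 is the terminal carbon and bears one hydrogen. C7 bears a methylene group that links it to a methoxy group.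

Two bonds form. C4-C7 is a new carbon-carbon bond, between the methylene end of the nitrone and the substituted carbon of the alkyne. O2-C8 is a new carbon-oxygen bond, between the nitrone oxygen and the terminal carbon of the alkyne. C4-N5 drops to a single bond. C7-C8 drops to a double bond.

The product, `COC[C:7]1=[CH:8][O:2][N:5](CC(=O)OC)[CH2:4]1`, has a new five-membered ring that holds one nitrogen, one oxygen and three carbons. N5 and O2 now bear no formal charge. C4 is a ring methylene between N5 and C7, N5 bears the ester side chain, C8 bears its hydrogen, and C7 bears the methoxymethyl side chain.

B3LYP-D3(BJ)/def2-SVP, gas phase, for energies, geometries and harmonic frequencies alike; in this class two molecules meet at the saddle point, and both barriers count from the separated molecules. Zero-point energy is what a molecule's vibrations keep at absolute zero; a barrier takes in its change from starting point to saddle point. This reaction's barrier: 3.1 kcal/mol in electronic energy, 4.8 kcal/mol with zero-point energy; the correction is +1.7 kcal/mol. 203 reactions of the class are counted: their median correction is +1.1 kcal/mol, and four of five run from +0.8 kcal/mol to +1.4 kcal/mol. Adding 1.1 kcal/mol to the electronic barrier of each of these reactions gave the one with zero-point energy to within 0.3 kcal/mol in at least four cases in five: the margin to keep. For this reaction the sum is 4.2 kcal/mol, the computed barrier 4.8 kcal/mol: a gap of 0.6 kcal/mol, outside the margin.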